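`CO[C:1]1=[CH:8][C@H:5](C[Si](C)(C)C)[C:9]1=O`

All five substrates are four-membered rings with one double bond and one ketone. The ketone carbon is C9, and it sits between C1 and C5. C1 carries a methoxy group and is joined by the ring double bond to C8, which carries a hydrogen. C5 closes the ring back to C9 and holds one hydrogen plus the group that varies. That group therefore sits directly on one end of the bond that will break.

The opening of the (trimethylsilyl)methyl member stands for all five: `CO[C:1]1=[CH:8][C@H:5](C[Si](C)(C)C)[C:9]1=O>>CO[C:1](/[CH:8]=[CH:5]\C[Si](C)(C)C)=[C:9]=O`. The C9-C5 bond breaks. C9-C1 rises to a double bond, C8-C5 rises to a double bond, and C1-C8 drops to a single bond. C9 keeps its oxygen and becomes the middle carbon of a ketene, while C1 keeps its methoxy group. As drawn, in all five products, the varied group and C1 stand cis across the C8-C5 double bond.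

Here are the substrates: `CO[C:1]1=[CH:8][C@H:5](C[Si](C)(C)C)[C:9]1=O` with (trimethylsilyl)methyl, `CO[C:1]1=[CH:8][C@H:5](c2cccnc2)[C:9]1=O` with 3-pyridyl, `CO[C:1]1=[CH:8][C@@H:5](c2ccncc2)[C:9]1=O` with 4-pyridyl, `CO[C:1]1=[CH:8][C@@H:5](C(OC)OC)[C:9]1=O` with dimethoxymethyl and `CO[C:1]1=[CH:8][C@H:5](OC(C)=O)[C:9]1=O` with acetoxy. Sorted by the atom that touches C5, they fall into three kinds. The (trimethylsilyl)methyl and dimethoxymethyl groups are joined through a saturated carbon. In one, that carbon is a methylene carrying the silicon; in the other, it carries two methoxy groups. The 3-pyridyl and 4-pyridyl groups are joined through a carbon of a pyridine ring, with the nitrogen meta to the point of attachment in one and para in the other. The acetoxy group is joined through the single-bonded oxygen of an ester.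

How hard is each ring to open? A forecaster saw only the drawings and the bonds that change. The forecaster reasoned that the ring would unfold with a twisting motion and that the group on C5 would swing inward toward the ketene end. It argued that groups able to take electron density from the breaking bond would ease that inward path. It reasoned that groups pushing electrons into the bond would make the path harder, and that size would add to the penalty. The forecaster expected that the two pyridyl rings would accept density as the bond broke. It judged that the para nitrogen would make the 4-pyridyl group the stronger acceptor, which would put that member lowest with the 3-pyridyl member just above. The forecaster thought that the two oxygens of the dimethoxymethyl group would give a mild pull and that this group of moderate size would sit in the middle. It expected that the carbon-silicon bond would act as a strong donor and that the size of the (trimethylsilyl)methyl group would push that member higher. It reasoned that the oxygen lone pair of the acetoxy group would donate directly toward the breaking bond and that this member would have the highest barrier.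

Now for the calculation. Energies are given in electronic energy at ωB97M-V/def2-TZVP//B3LYP-D3(BJ)/def2-SVP in the gas phase, unless something else is named, and a barrier is counted from the minimum at the reactant end of the path. Turning to the five barriers, the blind forecast that the barriers would rise in the order the 4-pyridyl member, the 3-pyridyl member, the dimethoxymethyl member, the (trimethylsilyl)methyl member and the acetoxy member holds: in rising order of the barrier in electronic energy above the minimum at the reactant end of the path at ωB97M-V/def2-TZVP//B3LYP-D3(BJ)/def2-SVP in the gas phase: the 4-pyridyl member, 33.2 kcal/mol; the 3-pyridyl member, 34.3 kcal/mol; the dimethoxymethyl member, 36.2 kcal/mol; the (trimethylsilyl)methyl member, 38.4 kcal/mol; the acetoxy member, 42.0 kcal/mol. Across the substrates the calculation finds a range of 8.8 kcal/mol between the lowest and the highest value of the barrier in electronic energy above the minimum at the reactant end of the path at ωB97M-V/def2-TZVP//B3LYP-D3(BJ)/def2-SVP in the gas phase in the series. Beside it stands a range of 8.9 kcal/mol between the lowest and the highest value of the barrier in electronic energy above the minimum at the reactant end of the path at B3LYP-D3(BJ)/def2-SVP in the gas phase in the series.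

What does it cost to get from the ring to the ketene at all? In rising order of the reaction energy in electronic energy between the minima at the two ends of the path at ωB97M-V/def2-TZVP//B3LYP-D3(BJ)/def2-SVP in the gas phase: the acetoxy member, 10.5 kcal/mol; the dimethoxymethyl member, 11.6 kcal/mol, and the (trimethylsilyl)methyl member, 12.3 kcal/mol, about the same; the 4-pyridyl member, 14.2 kcal/mol, and the 3-pyridyl member, 14.4 kcal/mol, about the same. Does the reaction energy go along with the barrier here?

Among the five members, in every pair that differs in both, the lower barrier in electronic energy above the minimum at the reactant end of the path at ωB97M-V/def2-TZVP//B3LYP-D3(BJ)/def2-SVP in the gas phase goes with the higher reaction energy between the minima at the two ends of the path; in two further pairs the barrier differs though the reaction energy does not.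

Now to the bond that breaks. The bond orders are of Wiberg's kind, in the IAO basis, at B3LYP-D3(BJ)/def2-SVP. At the saddle point, C9-C5 has made 64% of its change in bond order at the transition state of the (trimethylsilyl)methyl member, and C9-C5 has made 66% of its change in bond order at the transition state of the 3-pyridyl member. Going on through the substrates, C9-C5 has made 67% of its change in bond order at the transition state of the 4-pyridyl member, and C9-C5 has made 70% of its change in bond order at the transition state of the dimethoxymethyl member. For the group joined through oxygen, C9-C5 has made 66% of its change in bond order at the transition state of the acetoxy member. The transition state is late in all five members.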